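Student: Which bonds change in this step, and how much room should I leave around the barrier of a next step of the same class?

Tutor: Begin with the groups on the reacting atoms in the reaction as drawn: `CCC(=O)c1cccc([C:6]#[N+:4][S-:5])c1.Br[C:2]#[CH:1]>>CCC(=O)c1cccc(-[c:6]2[n:4][s:5][cH:1][c:2]2Br)c1`. The step drawn here, read from left to right, is a 1,3-dipolar cycloaddition of a nitrile sulfide to an alkyne.

In the first molecule, `CCC(=O)c1cccc([C:6]#[N+:4][S-:5])c1`, a benzene ring carries two substituents in a meta relation. One is a propanoyl group, an ethyl ketone, and it touches none of the reacting atoms. The other is the nitrile sulfide chain, attached to the ring through C6. C6 bears the aryl ring and is triple-bonded to N4. N4 carries a formal positive charge and is joined to S5, the end atom of the chain, which carries a formal negative charge. The second molecule, `[CH:1]#[C:2]Br`, is bromoacetylene: a triple bond C2-C1, with bromine on C2 and hydrogen on C1.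

Two bonds form. C6 joins C2, the carbon that bears bromine, in the new bond C6-C2. S5 joins C1, the carbon that bears hydrogen, in the new bond S5-C1. Nitrogen and sulfur stay bonded to each other. C6-N4 and C2-C1 are each drawn as triple bonds on the left, and on the right each is a bond of a ring. The product, `CCC(=O)c1cccc(-[c:6]2[n:4][s:5][cH:1][c:2]2Br)c1`, has a new five-membered isothiazole ring, in which C6 bears the aryl group, C2 bears bromine and C1 bears hydrogen.

On geometries from B3LYP-D3(BJ)/def2-SVP throughout: electronic energies in the gas phase, with barriers from the separated molecules. Between M06-2X/def2-TZVP and ωB97M-V/def2-TZVP this step's barrier moves by -2.6 kcal/mol: from 15.1 kcal/mol to 12.5 kcal/mol. Its class, 298 steps computed alike, has a median of -1.8 kcal/mol for that change, with eight of ten from -2.5 kcal/mol to -1.2 kcal/mol: this step lies under the lower end of that span. What to allow for on a next step of this class computed alike: 0.7 kcal/mol around the barrier at M06-2X/def2-TZVP with the class's median added, as in eight of ten or more of these steps. On this step itself 15.1 kcal/mol with the median added gives 13.3 kcal/mol, 0.8 kcal/mol from the 12.5 kcal/mol at ωB97M-V/def2-TZVP: outside that allowance.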